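This case turns on one exchange step between two small molecules. A forecaster working blind had the structures, the bonds that change, the level and the medium, and it saw nothing of the calculation's numbers. What it had in front of it can be stated plainly. Partner A is `C=[CH:2][N:8]=C`, which bears C2 and N8, and partner B is `C[N:3](C)[C:7]#N`, which bears N3 and C7. In partner A, C2 is the inner carbon of a vinyl group, and N8 carries a methylene end through a double bond. In partner B, N3 carries two methyl groups, and C7 is the carbon of the cyano group. C2-N8 breaks and N3-C7 breaks, while N3-C2 forms and C7-N8 forms. The products are `C=[CH:2][N:3](C)C` and `C=[N:8][C:7]#N`, with the vinyl group now on N3 and the cyano group now on N8. At the transition state the reacting atoms form a ring of four atoms. The drawings leave open how high the passage lies, how long the changing bonds are, and where on the path the transition state sits.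

The forecaster reasoned that all four bonds would change in one concerted event. It reasoned that the atoms would have to pass through a four-centre arrangement with the old bonds partly gone and the new ones partly made. The forecaster judged such an arrangement to be orbital-symmetry-disfavoured and prone to strong closed-shell repulsion, and it expected these two penalties to set the barrier. The forecaster reasoned that swapping a conjugated amine and nitrile pair for an enamine and a cyanoimine would leave the overall energy change small. The transition state should then sit near the middle of the path. It reasoned that bond making and breaking on N8 would be nearly symmetric. The forecaster expected C2-N8 and C7-N8 to be stretched to one common length between a full bond and non-bonded contact.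

The calculation now takes over. Barriers are counted from the separated molecules; unless something else is named they are given in electronic energy, in the gas phase, at ωB97M-V/def2-TZVP//B3LYP-D3(BJ)/def2-SVP. For the height of the passage it gives a barrier of 68.6 kcal/mol in electronic energy above the separated molecules at ωB97M-V/def2-TZVP//B3LYP-D3(BJ)/def2-SVP in the gas phase. The blind forecast of 50.0 kcal/mol for the barrier in electronic energy above the separated molecules at ωB97M-V/def2-TZVP//B3LYP-D3(BJ)/def2-SVP in the gas phase lies 18.6 kcal/mol under the calculated value. For the exchange as a whole the computed value is a 2.1 kcal/mol reaction energy in electronic energy between the separate, relaxed molecules of the two sides at ωB97M-V/def2-TZVP//B3LYP-D3(BJ)/def2-SVP in the gas phase.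

Next come the geometries. The forming bond on N8 stands in the optimised structure with a C7-N8 distance of 1.45 Å at the transition state; the forecast of 1.95 Å for C7-N8 is 0.50 Å longer than the calculated value. The same bond ends with a C7-N8 distance of 1.33 Å at the product end of the path. The breaking bond on N8 begins with a C2-N8 distance of 1.40 Å at the reactant end of the path. The optimised structure then has a C2-N8 distance of 1.67 Å at the transition state; the forecast of 1.95 Å for C2-N8 is 0.28 Å longer than the calculated value. Around N3, the two remaining bonds appear with an N3-C2 distance of 1.68 Å and an N3-C7 distance of 1.63 Å. The motion across the saddle point is a mode with a single imaginary frequency of 579i cm-1. Of the stretching of the four forming and breaking bonds in the imaginary mode, C2-N8 makes up 41%.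

How far have the four bonds come? Charges are IAO charges and bond orders are Wiberg bond orders in the IAO basis, at B3LYP-D3(BJ)/def2-SVP. The bond order of C7-N8 at the transition state, 0.90, is larger than that of N3-C2, 0.67, and the bond order of C2-N8 at the transition state, 0.64, and that of N3-C7, 0.64, are about the same. In terms of progress, C7-N8 stands at 73% of its change in bond order at the transition state, while C2-N8 stands at 43% of its change in bond order. Bond making and breaking on N8 are thus less symmetric than the forecaster expected. Along the path C7-N8 changes before C2-N8, and along the path N3-C7 and C2-N8 change together. Between the partners, partner A has given up 0.06 e of charge at the transition state, and partner B has taken up 0.06 e of charge at the transition state. On average the four forming and breaking bonds stand at 54% of their change in bond order at the transition state, and the structure has a synchronicity of 0.89 at the transition state. On the position of the transition state, the blind forecast that the transition state would be central holds: this is a central transition state.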